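What the forecaster had before it was a drawing and a list: the structures of one step and the bonds that change in it, with the level and the medium named. It had no number of the calculation, neither an energy nor a distance. The step is `C[Si](C)(C)C[C@@H:3]1[CH:1]=[CH:7][CH2:4][S@:8](=O)[O:5]1>>C[Si](C)(C)C/[CH:3]=[CH:1]/[CH:7]=[CH2:4].O=[S:8]=[O:5]`.

What does the drawing hold? The reactant is a six-membered ring that runs through C3, C1, C7, C4, S8 and O5, with one further oxygen double-bonded to S8 and a trimethylsilylmethyl group on C3. C1 and C7 share the only carbon-carbon double bond of the ring. On the product side stand an open diene, still carrying the trimethylsilylmethyl group, and sulfur dioxide. Two bonds break, C4-S8 and C3-O5. C7-C1 drops to a single bond, and C1-C3 and C4-C7 each rise to a double bond. O5-S8 gains double-bond character. The step drawn here, read from left to right, is a retro-hetero-Diels-Alder loss of sulfur dioxide from a sultine to a diene.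

What should the two breaking bonds look like at the transition state? The forecaster reasoned that the carbon-sulfur bond was long and weak. It expected that bond to stretch far. The forecaster judged the carbon-oxygen bond to be shorter and stronger, and it expected that bond to stretch less. The forecaster argued that the trimethylsilylmethyl group on C3 would ease the carbon-oxygen cleavage. Both bonds should be clearly lengthened at the saddle point, and neither should be gone.

Where on the path should the saddle point stand? The forecaster reasoned that a conjugated diene and a very stable small fragment would make the step downhill. It concluded that the transition state should stand before the midpoint with the ring still recognisable. The forecaster judged it an early transition state.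

How high should the climb be? The forecaster reasoned that the bonds to sulfur and oxygen were weak and should be cheap to give up. It expected the trimethylsilylmethyl group to ease the climb as well.

Now the height of the climb, as the calculation has it. What follows is electronic energy with zero-point energy at ωB97M-V/def2-TZVP on geometries from B3LYP-D3(BJ)/def2-SVP in the gas phase wherever nothing else is named, with each barrier counted from the reactant at its lowest located minimum. The barrier in electronic energy with zero-point energy above the reactant at its lowest located minimum in the gas phase, always with the saddle point and the minima on both sides as optimised at B3LYP-D3(BJ)/def2-SVP, comes to 14.0 kcal/mol at B3LYP-D3(BJ)/def2-SVP, 13.6 kcal/mol at B3LYP/6-31G(d), 18.8 kcal/mol at M06-2X/def2-TZVP, 21.3 kcal/mol at ωB97X-D/def2-SVP and 18.1 kcal/mol at ωB97M-V/def2-TZVP. The blind forecast of 23.0 kcal/mol for the barrier in electronic energy with zero-point energy above the reactant at its lowest located minimum at ωB97M-V/def2-TZVP//B3LYP-D3(BJ)/def2-SVP in the gas phase came out 4.9 kcal/mol too high.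

What length does the carbon-sulfur bond take? The calculation sets C4-S8 at 1.86 Å at the reactant end of the path beside C4-S8 at 2.13 Å at the transition state. The forecast of 2.45 Å for C4-S8 came out 0.32 Å too long.

Then the carbon-oxygen bond. The optimised structures give C3-O5 at 1.46 Å at the reactant end of the path and C3-O5 at 2.01 Å at the transition state. The forecast of 2.05 Å for C3-O5 came out 0.04 Å too long, which counts as a hit. But the guess that this bond would stretch less than the carbon-sulfur bond does not hold: it stretches more.

How do the bond orders stand at the saddle point? By bond order is meant the Wiberg bond order in the IAO basis, by charge the IAO charge, at B3LYP-D3(BJ)/def2-SVP. The two breaking bonds carry C4-S8 with a bond order of 0.51 at the transition state and C3-O5 with a bond order of 0.36. Around the ring, the computed structure has C4-C7 with a bond order of 1.28 and C1-C3 with a bond order of 1.32. Further round come O5-S8 with a bond order of 1.06 and C7-C1 with a bond order of 1.54.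

What happens to the charge on the two atoms that stay bonded in sulfur dioxide? The calculation places O5 with a charge of -0.58 e at the reactant end of the path beside O5 with a charge of -0.73 e at the transition state. For sulfur it places S8 with a charge of 1.25 e at the reactant end of the path beside S8 with a charge of 1.28 e at the transition state.

How far along the path do the breaking bonds stand? C4-S8 has covered 43% of the way to its product bond order, while C3-O5 has covered 61% of the way to its product bond order. At the transition state, C4-S8 is less advanced than C3-O5. The saddle point has a synchronicity of 0.82 at the transition state. Along the path the bonds change in one stage. On average the two breaking bonds stand at 52% of their change in bond order at the transition state. The blind forecast that the transition state would be early does not hold: this is a central transition state.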